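Start with the groups on the reacting atoms in `COc1ccc([N+:2]([CH-:5][CH:9]=[CH2:7])=[CH2:6])cc1>>COc1ccc([N:2]2[CH:5]=[CH:9][CH2:7][CH2:6]2)cc1`. The step drawn here, read from left to right, is a 1,5-electrocyclisation of a C-vinyl azomethine ylide. The left side is a single molecule, neutral overall, that carries two formal charges: plus on N2 and minus on C5. N2 has three partners: a benzene ring with a methoxy group para to the nitrogen, C5 through a single bond, and the methylene carbon C6 through a double bond. C5 bears one hydrogen and is bonded to C9, which also bears one hydrogen and has a double bond to the terminal methylene carbon C7. The two carbons that meet, C6 and C7, each bear two hydrogens; C6 is bonded to N2, and C7 to C9. The right side has no formal charges. It is a five-membered ring made up of N2, C5, C9, C7 and C6, with the methoxy-bearing benzene ring on N2. The new bond is C6-C7, and it closes the ring. No bond is gone outright. N2-C6 drops to a single bond, C9-C7 drops to a single bond, and C5-C9 rises to a double bond. By reaction energy is meant the difference between the reactant and the product, each at its lowest located minimum; one set of geometries, optimised at B3LYP-D3(BJ)/def2-SVP, serves both levels; the energies are electronic, in the gas phase. This step's reaction energy is -43.6 kcal/mol at M06-2X/def2-TZVP and -46.4 kcal/mol at ωB97M-V/def2-TZVP; that is a shift of -2.8 kcal/mol. Within the class, over 124 counted steps, the median shift is -3.5 kcal/mol and eight of ten fall between -4.4 kcal/mol and -2.1 kcal/mol; among those counted, this step lies inside that span. As to a further step of the class, the estimate of the reaction energy at ωB97M-V/def2-TZVP is the value at M06-2X/def2-TZVP less 3.5 kcal/mol, with a margin of 1.4 kcal/mol (how far the span above reaches from its median); it is the shift's spread that the margin measures: how near either level comes to the true value is another matter. For this step the rule yields -43.6 kcal/mol less 3.5 kcal/mol, that is -47.1 kcal/mol; at ωB97M-V/def2-TZVP the calculation gives -46.4 kcal/mol, a gap of 0.7 kcal/mol, inside the margin.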